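In `C/[CH:8]=[CH:1]/[CH:4]=[CH2:3].CC1(C)CC(C)(C)[C:2]1=[S:9]>>CC1(C)CC(C)(C)[C:2]12[CH2:3][CH:4]=[CH:1][C@@H:8](C)[S:9]2`, two bonds have to be made, C3-C2 and C8-S9. Nothing has to break outright. Along the way C2-S9 drops to a single bond, C3-C4 drops to a single bond and C1-C8 drops to a single bond, while C4-C1 rises to a double bond. As drawn, from left to right, this step is a hetero-Diels-Alder reaction of a diene with a thiocarbonyl compound.

What does each partner bring to these bonds? The open-chain partner `[CH2:3]=[CH:4]/[CH:1]=[CH:8]/C` carries a methyl group on C8, and its other end, C3, is a methylene end. The ring partner `CC1(C)CC(C)(C)[C:2]1=[S:9]` is a four-membered carbon ring in which C2 bears S9, and both ring neighbours of C2 carry two methyl groups. The product `C[C@@H]1C=CCC2(S1)C(C)(C)CC2(C)C` has a six-membered ring with one sulfur atom in it, and this ring shares one carbon with the four-membered ring.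

How high, then, is the saddle point between these two ends? A barrier needs a convention before it can be a number. Here the level is ωB97M-V/def2-TZVP//B3LYP-D3(BJ)/def2-SVP in the gas phase, energies are told in electronic energy and a barrier is measured from the separated molecules, save where something else is named. In the calculation, the climb comes out as an 18.9 kcal/mol barrier at ωB97M-V/def2-TZVP//B3LYP-D3(BJ)/def2-SVP in the gas phase, in electronic energy, above the separated molecules.

Does that number stay the same when the structures stay and the level changes? With the saddle point and the minima on both sides kept as optimised at B3LYP-D3(BJ)/def2-SVP, the barrier in electronic energy above the separated molecules in the gas phase comes to 12.7 kcal/mol at B3LYP-D3(BJ)/def2-SVP, 16.9 kcal/mol at M06-2X/6-311+G(d,p), 11.3 kcal/mol at PBE0-D3(BJ)/def2-SVP, 21.5 kcal/mol at ωB97X-D/def2-TZVP and 18.9 kcal/mol at ωB97M-V/def2-TZVP.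

How far do three of these levels stand from the level that made the geometries? Each can be taken as a pair with that reference. In the first pair, set against B3LYP-D3(BJ)/def2-SVP, M06-2X/6-311+G(d,p)//B3LYP-D3(BJ)/def2-SVP raises the barrier, counted from the separated molecules, by 4.2 kcal/mol; both barriers are in electronic energy in the gas phase. In the second pair, set against B3LYP-D3(BJ)/def2-SVP, PBE0-D3(BJ)/def2-SVP//B3LYP-D3(BJ)/def2-SVP lowers the barrier, counted from the separated molecules, by 1.4 kcal/mol; both barriers are in electronic energy in the gas phase. In the third pair, set against B3LYP-D3(BJ)/def2-SVP, ωB97X-D/def2-TZVP//B3LYP-D3(BJ)/def2-SVP raises the barrier, counted from the separated molecules, by 8.8 kcal/mol; both barriers are in electronic energy in the gas phase.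

What remains is the other end of the path, where the new ring stands closed. The step delivers a -29.1 kcal/mol reaction energy at ωB97M-V/def2-TZVP//B3LYP-D3(BJ)/def2-SVP in the gas phase, in electronic energy, between the minima at the two ends of the path. The same path shows a -25.5 kcal/mol reaction energy at B3LYP-D3(BJ)/def2-SVP in the gas phase, in electronic energy, between the minima at the two ends of the path.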